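`N/[N:8]=[CH:5]/[CH2:3][CH:1]=O`

Look at the ring of four atoms in which the bonds change at the saddle point of this step, N8, C5, C3 and C1, and read the reaction as drawn: `N/[N:8]=[CH:5]/[CH2:3][CH:1]=O>>N[N:8]([CH:1]=O)[CH:5]=[CH2:3]`.

What do you see on the left? A chain. C1 is the carbon of a formyl group and is bonded to the methylene carbon C3. C3 is bonded to C5, and C5 carries a double bond to N8, which also bears an amino group. What do you see on the right? The formyl group now stands on N8, and C5 and C3 make up a vinyl group on that same nitrogen, which still bears its amino group.

Which bonds change? C1-N8 forms and C3-C1 breaks. C3-C5 rises to a double bond, and C5-N8 drops to a single bond.

Where do the structures come from? The saddle point and the minima on both sides were optimised at B3LYP-D3(BJ)/def2-SVP, the geometry's own level. Every other level in this case is a single point on those geometries. That leaves three questions for you. How high is the barrier at each level? What is the reaction energy at each? And how far does the barrier differ from one level to the next?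

One convention comes before any energy: barriers are counted from the minimum at the reactant end of the path; unless something else is named they are given in electronic energy, in the gas phase, at B3LYP-D3(BJ)/def2-SVP.

Where do we start? With the level that found the structures. For this shift of the formyl group, the calculation gives a barrier in electronic energy above the minimum at the reactant end of the path at B3LYP-D3(BJ)/def2-SVP in the gas phase that comes to 44.3 kcal/mol.

Which level comes next? Take the one that shares its basis set with the geometry's own level. On the same geometries you get a barrier in electronic energy above the minimum at the reactant end of the path at B3LYP/def2-SVP//B3LYP-D3(BJ)/def2-SVP in the gas phase that comes to 44.8 kcal/mol.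

Two further levels differ from the geometry's own level in functional and in basis set alike. What do they give? The first of them brings a barrier in electronic energy above the minimum at the reactant end of the path at M06-2X/def2-TZVP//B3LYP-D3(BJ)/def2-SVP in the gas phase that comes to 44.7 kcal/mol. The second brings a barrier in electronic energy above the minimum at the reactant end of the path at ωB97M-V/def2-TZVP//B3LYP-D3(BJ)/def2-SVP in the gas phase that comes to 45.1 kcal/mol.

Now the other end of the path. Where does the product stand against the reactant? Starting again with the level that found the structures, you get a reaction energy in electronic energy between the minima at the two ends of the path at B3LYP-D3(BJ)/def2-SVP in the gas phase that comes to -7.5 kcal/mol. Next comes a reaction energy in electronic energy between the minima at the two ends of the path at B3LYP/def2-SVP//B3LYP-D3(BJ)/def2-SVP in the gas phase that comes to -6.8 kcal/mol. The third entry is a reaction energy in electronic energy between the minima at the two ends of the path at M06-2X/def2-TZVP//B3LYP-D3(BJ)/def2-SVP in the gas phase that comes to -7.5 kcal/mol. The fourth is a reaction energy in electronic energy between the minima at the two ends of the path at ωB97M-V/def2-TZVP//B3LYP-D3(BJ)/def2-SVP in the gas phase that comes to -6.2 kcal/mol.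

How far does the barrier differ from its value at the geometry's own level? Take the levels in the same order. Going from B3LYP-D3(BJ)/def2-SVP to B3LYP/def2-SVP//B3LYP-D3(BJ)/def2-SVP, in electronic energy in the gas phase, moves the barrier, counted from the minimum at the reactant end of the path, by 0.5 kcal/mol, which counts as about the same. Next, going from B3LYP-D3(BJ)/def2-SVP to M06-2X/def2-TZVP//B3LYP-D3(BJ)/def2-SVP, in electronic energy in the gas phase, moves the barrier, counted from the minimum at the reactant end of the path, by 0.4 kcal/mol, which counts as about the same. And for the remaining level, going from B3LYP-D3(BJ)/def2-SVP to ωB97M-V/def2-TZVP//B3LYP-D3(BJ)/def2-SVP, in electronic energy in the gas phase, moves the barrier, counted from the minimum at the reactant end of the path, by 0.8 kcal/mol, which counts as about the same.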